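`C=[C:1](C/[CH:9]=[C:5](\N)O)[NH2:7]`

Notes to self on this rearrangement. The atoms where the bonds change are C1, C9, C5 and N7, and at the saddle point these reacting atoms make a ring of four. The whole step, with labels, is `C=[C:1](C/[CH:9]=[C:5](\N)O)[NH2:7]>>C=[C:1]1C[C@H:9]1[C:5](N)(O)[NH2:7]`.

Reading the reactant `C=[C:1](C/[CH:9]=[C:5](\N)O)[NH2:7]` as drawn: C1 carries a double-bonded methylene end and the amino group N7. A methylene bridge links C1 to C9, and C9 is double-bonded to C5. C5 bears an amino group of its own and a hydroxyl group. In the product `C=[C:1]1C[C@H:9]1[C:5](N)(O)[NH2:7]` the amino nitrogen N7 has moved over. C1-N7 breaks, and C5-N7 forms. C1-C9 forms as well. C1, the bridging carbon and C9 are then all joined to one another, so a three-membered carbon ring closes, and the methylene end stays on it. C5-C9 drops to a single bond. C5 ends up outside that small ring, holding two amino groups and the hydroxyl group.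

The saddle point and the minima on either side of it were optimised at B3LYP-D3(BJ)/def2-SVP in the gas phase. The other two levels are single points on those same structures. Two questions for later use: what does going to each of the other levels do to the barrier of this step? And how high is the barrier at each of them?

Convention, so I do not have to reconstruct it: barriers are counted from the minimum at the reactant end of the path; unless something else is named they are given in electronic energy, in the gas phase, at B3LYP-D3(BJ)/def2-SVP.

Shifts come before the absolute values. For this saddle point, in electronic energy in the gas phase, the change from B3LYP-D3(BJ)/def2-SVP to M06-2X/def2-TZVP//B3LYP-D3(BJ)/def2-SVP lowers the barrier, counted from the minimum at the reactant end of the path, by 1.7 kcal/mol. Then the third level, where in electronic energy in the gas phase, the change from B3LYP-D3(BJ)/def2-SVP to ωB97M-V/def2-TZVP//B3LYP-D3(BJ)/def2-SVP lowers the barrier, counted from the minimum at the reactant end of the path, by 2.6 kcal/mol.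

Now the barriers themselves, same order of levels. For the migration of N7 with ring closure, the barrier in electronic energy above the minimum at the reactant end of the path in the gas phase, always with the saddle point and the minima on both sides as optimised at B3LYP-D3(BJ)/def2-SVP, comes to 81.9 kcal/mol at B3LYP-D3(BJ)/def2-SVP, 80.2 kcal/mol at M06-2X/def2-TZVP and 79.3 kcal/mol at ωB97M-V/def2-TZVP.

The reaction energies get their own paragraph. From reactant to product the calculation finds a 22.4 kcal/mol reaction energy in electronic energy between the minima at the two ends of the path at B3LYP-D3(BJ)/def2-SVP in the gas phase. The second level has an 18.2 kcal/mol reaction energy in electronic energy between the minima at the two ends of the path at M06-2X/def2-TZVP//B3LYP-D3(BJ)/def2-SVP in the gas phase. The third entry is a 19.1 kcal/mol reaction energy in electronic energy between the minima at the two ends of the path at ωB97M-V/def2-TZVP//B3LYP-D3(BJ)/def2-SVP in the gas phase.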